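In `Clc1ccc([C:9]#[N+:3][S-:5])cc1.N#CC[CH:2]=[CH2:1]>>N#CC[C@H:2]1[C:9](c2ccc(Cl)cc2)=[N:3][S:5][CH2:1]1`, C9 carries the para-chloro aryl ring and is bonded to N3, and S5 stands at the far end of the chain on N3. N3 bears a formal positive charge and S5 a formal negative charge. On the alkene, C2 carries a cyanomethyl group, whereas C1 is a bare methylene end. The cyano group stands one methylene away from the double bond. Two bonds form, C9-C2 and S5-C1. C2-C1 drops to a single bond. C9-N3, drawn triple on the left, is drawn double on the right. The product holds a five-membered ring. As drawn, from left to right, this step is a 1,3-dipolar cycloaddition of a nitrile sulfide to an alkene.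

The forecaster reasoned that this nitrile sulfide was a fragile dipole high in energy. The barrier should therefore be low even with a weakly activated alkene. The cyano group should exert a mild inductive pull on the alkene and should ease the addition slightly. The aryl ring on C9 was expected to stabilise the dipole a little. The forecaster argued that two sigma bonds would replace two pi bonds. It reasoned that an unstable dipole would become an ordinary heterocycle. The reaction energy should then be strongly negative.

Barriers are counted from the separated molecules; unless something else is named they are given in electronic energy, in the gas phase, at ωB97M-V/def2-TZVP//B3LYP-D3(BJ)/def2-SVP. The calculation gives a barrier of 9.1 kcal/mol in electronic energy above the separated molecules at ωB97M-V/def2-TZVP//B3LYP-D3(BJ)/def2-SVP in the gas phase. The blind forecast of 9.0 kcal/mol for the barrier in electronic energy above the separated molecules at ωB97M-V/def2-TZVP//B3LYP-D3(BJ)/def2-SVP in the gas phase was 0.1 kcal/mol too low, which counts as a hit.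

The bare electronic energy is only the start of the series. Zero-point energy leads to a barrier of 9.9 kcal/mol in electronic energy with zero-point energy above the separated molecules at ωB97M-V/def2-TZVP//B3LYP-D3(BJ)/def2-SVP in the gas phase. The enthalpy entry in the series is a barrier of 9.5 kcal/mol in enthalpy above the separated molecules at ωB97M-V/def2-TZVP//B3LYP-D3(BJ)/def2-SVP in the gas phase. The quantity that enters a rate compares the saddle point with the reactants at a chosen temperature and standard state, with all thermal terms counted. The harmonic treatment brings a barrier of 22.1 kcal/mol in free energy (harmonic, 1 atm) above the separated molecules at ωB97M-V/def2-TZVP//B3LYP-D3(BJ)/def2-SVP in the gas phase. Going from electronic energy to free energy (harmonic, 1 atm) at B3LYP-D3(BJ)/def2-SVP in the gas phase raises the barrier, counted from the separated molecules, by 13.0 kcal/mol. Treating the low modes after Grimme yields a barrier of 23.2 kcal/mol in free energy (low modes after Grimme, 1 atm) above the separated molecules at ωB97M-V/def2-TZVP//B3LYP-D3(BJ)/def2-SVP in the gas phase. A change of standard state then leads to a barrier of 20.2 kcal/mol in free energy (harmonic, 1 M) above the separated molecules at ωB97M-V/def2-TZVP//B3LYP-D3(BJ)/def2-SVP in the gas phase. With the low modes after Grimme, that standard state brings a barrier of 21.3 kcal/mol in free energy (low modes after Grimme, 1 M) above the separated molecules at ωB97M-V/def2-TZVP//B3LYP-D3(BJ)/def2-SVP in the gas phase.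

The saddle point leads on to the ring. The path ends with a reaction energy in electronic energy between the minima at the two ends of the path at ωB97M-V/def2-TZVP//B3LYP-D3(BJ)/def2-SVP in the gas phase that comes to -43.7 kcal/mol. The geometry level shows a reaction energy in electronic energy between the minima at the two ends of the path at B3LYP-D3(BJ)/def2-SVP in the gas phase that comes to -34.7 kcal/mol. The relaxed molecules show a reaction energy in electronic energy between the separate, relaxed molecules of the two sides at ωB97M-V/def2-TZVP//B3LYP-D3(BJ)/def2-SVP in the gas phase that comes to -52.7 kcal/mol. The blind forecast of -50.0 kcal/mol for the reaction energy in electronic energy between the separate, relaxed molecules of the two sides at ωB97M-V/def2-TZVP//B3LYP-D3(BJ)/def2-SVP in the gas phase was 2.7 kcal/mol too high.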